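Two bonds have to be made in `CC(=O)[N-:5]/[N+:4](C)=[N:8]/C(F)(F)F.C[C:3]#[CH:6]>>CC(=O)[N:5]1[N:4](C)[N:8](C(F)(F)F)[CH:6]=[C:3]1C`: N8-C6 forms and N5-C3 forms, in the same step, and no atom leaves either partner. Nothing has to come apart outright. N8-N4 is a double bond in the reactant and drops to a single bond. C6-C3 is a triple bond in the reactant and drops to a double bond. N5-N4 is drawn as a single bond on both sides of the arrow.

One reactant is a chain of three nitrogens. N5 carries the acetyl group and the formal negative charge, N4 carries a methyl group and the formal positive charge, and N8 carries the trifluoromethyl group. The other reactant is propyne, in which C3 carries the methyl group and C6 carries the terminal hydrogen.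

The ends of the chain are N5 and N8, and these two atoms take up the new bonds; N4, in the middle, gains no new neighbour. The pairing as drawn puts N8 on the terminal carbon C6 and N5 on the methyl-bearing carbon C3. In the product, the acetyl-bearing N5 therefore stands next to the methyl-bearing C3, and the trifluoromethyl-bearing N8 stands next to C6, which keeps its hydrogen.

The product as drawn is a ring of five atoms, N5, N4, N8, C6 and C3, with three nitrogens in a row and no formal charges. Each of these nitrogens has three single bonds. The acetyl group, the trifluoromethyl group and both methyl groups stay on their atoms from one side of the arrow to the other. At the saddle point between the two sides, the reacting atoms form a ring of five atoms.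

No structure was relaxed in a solvent: each number there rests on single points at the gas-phase geometries and is set against the gas phase; energies are electronic, at B3LYP-D3(BJ)/def2-SVP, the barrier counted from the complex of the two partners; 0.5 kcal/mol or less counts as about the same. The calculation gives this step a barrier of 15.7 kcal/mol in the gas phase. For acetonitrile, the conductor-like model raises the barrier by 1.3 kcal/mol; SMD raises it by 1.3 kcal/mol. For toluene, the conductor-like model raises the barrier by 0.7 kcal/mol; SMD raises it by 0.3 kcal/mol: the second counts as about the same as in the gas phase. In the conductor-like model the barrier comes out 0.6 kcal/mol higher in acetonitrile than in toluene. The charges are IAO charges. The labelled atoms are the three chain nitrogens N5, N4 and N8 and the two carbons of the triple bond, C3 and C6, and at them N8-C6 forms, N5-C3 forms, N8-N4 drops to a single bond and C6-C3 drops to a double bond. At the transition state the labelled atoms bear 0.31 e less charge, signs aside, than at the reactant end of the path. Take 100 steps computed alike whose labelled atoms bear over 0.10 e less charge, signs aside, at the transition state: acetonitrile in the conductor-like model lowers the barrier in 30 of them, leaves it about the same in 35 and raises it in 35; this step is among the 35 with the higher barrier; in SMD acetonitrile raises this step's barrier.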